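Start with the drawn structures, because everything today is read off them: `COc1cc(c(cc1)OC)Cc1n(c2nc(nc(c2n1)N)F)CCC[C:8]#[CH:6].C1CCCC(C1)[N:9]=[N+:5]=[N-:2]>>C1CCCC(C1)[n:9]1[cH:6][c:8]([n:2][n:5]1)CCCn1c(nc2c(nc(F)nc21)N)Cc1c(ccc(OC)c1)OC`. What do you see on the left? The substrate is a purine ring with an amino group, a fluorine and a dimethoxybenzyl group. One ring nitrogen carries a three-carbon chain that runs to the alkyne C6-C8, with C8 joined to the chain and C6 bearing the terminal hydrogen. Beside it stands the cyclohexyl azide, where N9 bears the cyclohexyl ring, N5 is the central nitrogen and N2 has no substituent. And on the right? The product has a new five-membered triazole ring. Compare the two sides and you can name the new bonds: C6-N9 forms, and C8-N2 forms. As drawn, the step is a cycloaddition of an azide to a terminal alkyne that gives the 1,4-triazole.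

Put yourself in the place of somebody with no computer. The forecaster was given the structures, the changing bonds, the method and what was asked, and no number. How high should the barrier be? The forecaster reasoned that neither partner was strongly activated. It expected the three-carbon tether to insulate the alkyne from the purine ring. It expected a barrier like those of the simplest alkyl azide and alkyne pairs, where bending both partners should cost energy. The forecaster assumed that dispersion between the substrate and the cyclohexyl ring would stabilise the transition state in the gas phase. It reasoned that the dimethoxybenzyl and purine groups could lie against the azide and add to this.

And the forming bonds, which of them should be shorter? The forecaster reasoned that N2 would have the largest orbital coefficient, so its bond should run ahead of the bond to N9. It thought the cyclohexyl group on N9 would hold that end back. The alkyl substituent at C8 should offset this partly. It expected C8-N2 to be the shorter of the forming bonds and C6-N9 the longer.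

So what does the calculation say about the height?
Behind both energies and geometries stands OrbMol v2, which is a neural network potential. The potential imitates ωB97M-V with def2-TZVPD. A small network trained on like steps at the potential's target DFT level corrected geometries and energies alike. Energies are gas-phase electronic energy, counted from the separated molecules. The step costs an activation barrier of 14.9 kcal/mol. The blind guess of 17.0 kcal/mol for the barrier came out 2.1 kcal/mol too high. For the step as a whole, you get an energy of reaction of -81.7 kcal/mol, between the separate, relaxed molecules of the two sides. The barrier belongs to a single starting conformer.

Next, look inside the transition state. GFN2-xTB gave charges and Wiberg bond orders. The alkyne appears as C6-C8 with a bond order of 2.59 at the transition state. The azide shows N9-N5 with a bond order of 1.48, beside N5-N2 with a bond order of 2.06. The new bonds carry C6-N9 with a bond order of 0.25 and C8-N2 with a bond order of 0.26. In the finished ring you find a C6-N9 separation of 1.35 Å at the product end and a C8-N2 distance of 1.36 Å in the path's last minimum.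

How long are the forming bonds at the saddle point, then? The optimised structure has a C6-N9 length of 2.15 Å in the transition structure. The guess of 2.20 Å for C6-N9 lay 0.05 Å too long. On the other side of the ring, the computation returns C8-N2 of length 2.17 Å at the saddle point. The forecast of 2.10 Å for C8-N2 lay 0.07 Å too short.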